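Let us start with what is drawn on the board. The dipole is `CC[C:4](C)=[N+:5]=[N-:7]`: its carbon C4 bears a methyl and an ethyl group and is joined to N5, which in turn carries the terminal N7. The alkene is `[CH2:8]=[CH:3]OC(C)=O`: C3 bears the acetoxy oxygen, and C8 is a plain methylene end. Written out with labels the step is `CC[C:4](C)=[N+:5]=[N-:7].CC(=O)O[CH:3]=[CH2:8]>>CC[C@@:4]1(C)[N:5]=[N:7][CH2:8][C@H:3]1OC(C)=O`. Two bonds form, C4-C3 and N7-C8, and the reacting atoms make a ring of five atoms at the transition state. In the product C4 has four carbon or nitrogen neighbours and sits next to the acetoxy-bearing C3.

What would one say about the height of the climb from the drawing alone? The forecaster reasoned that the diazo carbon is the nucleophilic end of the dipole. It reasoned that the acetoxy group pushes electron density into the alkene, so that this alkene should be a poor partner for that carbon. The forecaster thought that the two alkyl groups on the diazo carbon would add to the cost where the carbon-carbon bond is made. For the energy of the whole step, the forecaster argued that two pi bonds would be traded for two sigma bonds, and it expected the lost stabilisation of the dipole to take back only part of that.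

Now we need a convention: barriers are counted from the separated molecules; unless something else is named they are given in electronic energy, in the gas phase, at ωB97M-V/def2-TZVP//B3LYP-D3(BJ)/def2-SVP. With that fixed, we find for this saddle point an 11.3 kcal/mol barrier in electronic energy above the separated molecules at ωB97M-V/def2-TZVP//B3LYP-D3(BJ)/def2-SVP in the gas phase. On the climb, then, the blind forecast of 16.0 kcal/mol for the barrier in electronic energy above the separated molecules at ωB97M-V/def2-TZVP//B3LYP-D3(BJ)/def2-SVP in the gas phase lies 4.7 kcal/mol over the calculated value. For the product side we write down a -43.3 kcal/mol reaction energy in electronic energy between the separate, relaxed molecules of the two sides at ωB97M-V/def2-TZVP//B3LYP-D3(BJ)/def2-SVP in the gas phase. The blind forecast of -35.0 kcal/mol for the reaction energy in electronic energy between the separate, relaxed molecules of the two sides at ωB97M-V/def2-TZVP//B3LYP-D3(BJ)/def2-SVP in the gas phase lies 8.3 kcal/mol over the calculated value.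

Next question: from where do we count? The two molecules can meet in a complex on the way to the ring, and from there the same saddle point stands as a 16.1 kcal/mol barrier in electronic energy above the complex of the two partners at ωB97M-V/def2-TZVP//B3LYP-D3(BJ)/def2-SVP in the gas phase.

Finally we keep every geometry and change only the level. Side by side, with the saddle point and the minima on both sides kept as optimised at B3LYP-D3(BJ)/def2-SVP, the barrier in electronic energy above the separated molecules in the gas phase comes to 7.6 kcal/mol at B3LYP-D3(BJ)/def2-SVP, 15.7 kcal/mol at B3LYP/6-31G(d), 6.3 kcal/mol at B3LYP-D3(BJ)/6-31G(d), 11.2 kcal/mol at ωB97X-D/6-311+G(d,p) and 11.3 kcal/mol at ωB97M-V/def2-TZVP. As shifts against the geometry's own level: set against B3LYP-D3(BJ)/def2-SVP, B3LYP/6-31G(d)//B3LYP-D3(BJ)/def2-SVP raises the barrier, counted from the separated molecules, by 8.0 kcal/mol, both in electronic energy in the gas phase. Then set against B3LYP-D3(BJ)/def2-SVP, B3LYP-D3(BJ)/6-31G(d)//B3LYP-D3(BJ)/def2-SVP lowers the barrier, counted from the separated molecules, by 1.3 kcal/mol, both in electronic energy in the gas phase. And set against B3LYP-D3(BJ)/def2-SVP, ωB97X-D/6-311+G(d,p)//B3LYP-D3(BJ)/def2-SVP raises the barrier, counted from the separated molecules, by 3.5 kcal/mol, both in electronic energy in the gas phase.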